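At the reactant end of the path stands the open-chain cation `CO/[C:9]([C:5](=[OH+])[CH:6]=[CH2:2])=[CH:8]\C(C)(C)C`. Its backbone is a run of five carbon atoms in the order C2, C6, C5, C9, C8. C2 is a terminal methylene carbon, double-bonded to C6. C5 stands in the middle of the run, and its oxygen bears a proton and the formal positive charge. C9 carries the methoxy group and is double-bonded to C8. C8 carries the tert-butyl group and one hydrogen. The tert-butyl group and the methoxy group thus stand on neighbouring carbons, C8 and C9. C2 and C8 stand at the two ends of the run, and the drawn reactant has no bond between them.

The product of the step is the ring cation `CO[C:9]1=[C:5](O)[CH+:6][CH2:2][C@@H:8]1C(C)(C)C`. The step drawn here, read from left to right, is a Nazarov cyclisation. Read across the arrow, C2-C8 forms, so the five backbone carbons close into a five-membered ring. The ring atoms are then C2, C6, C5, C9 and C8. C2-C6 drops to a single bond, C9-C8 drops to a single bond, the bond from C5 to its oxygen drops to a single bond, and C5-C9 rises to a double bond. C6-C5 is drawn single on both sides of the arrow. In the drawn product C6 bears the formal positive charge, C5 bears a hydroxyl group, C9 keeps the methoxy group, and C8 is a stereocentre with the tert-butyl group and one hydrogen.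

In the account of these bonds, by bond order is meant the Wiberg bond order in the IAO basis, by charge the IAO charge. For the energies, barriers are counted from the minimum at the reactant end of the path; unless something else is named they are given in electronic energy, in the gas phase, at B3LYP-D3(BJ)/def2-SVP. The atoms to watch on the path are C2 and C8. At 24% of the stretch of the path in which the bonds change the electronic energy at B3LYP-D3(BJ)/def2-SVP in the gas phase is 6.2 kcal/mol above the minimum at the reactant end of the path, with C2-C8 at 2.53 Å (bond order 0.19). Where does the transition state lie? The transition state comes at 38% of the stretch of the path in which the bonds change. How far has the bond change come there? Judged by how far the bond change has come at the transition state, 28% (under 40% early, over 60% late), the transition state is early; the per cent of the stretch says where it lies on the way, which is another measure. How high is that transition state? The climb comes out as a 7.1 kcal/mol barrier in electronic energy above the minimum at the reactant end of the path at B3LYP-D3(BJ)/def2-SVP in the gas phase, with an 8.1 kcal/mol barrier in electronic energy above the minimum at the reactant end of the path at ωB97M-V/def2-TZVP//B3LYP-D3(BJ)/def2-SVP in the gas phase beside it. The path has a single stage. At what point of the stretch does C2-C8 reach half of its change? C2-C8 reaches half of its change at 52% of the stretch of the path in which the bonds change.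

On the product side of the transition state, the bond to look at is again C2-C8. At 75% of the stretch of the path in which the bonds change the electronic energy at B3LYP-D3(BJ)/def2-SVP in the gas phase is 8.9 kcal/mol below the minimum at the reactant end of the path, with C2-C8 at 1.77 Å (bond order 0.83). The point at 75% of that stretch is not the path's end: its energy stands 17.0 kcal/mol above the minimum at the product end of the path. For the step, the calculation gives a -25.9 kcal/mol reaction energy in electronic energy between the minima at the two ends of the path at B3LYP-D3(BJ)/def2-SVP in the gas phase.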